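`CC[C:3](=[O:5])/[CH:8]=[C:1](/C)[O:6][C:7](=O)c1ccc(F)cc1`

Two bonds are at stake, O5-C7 and O6-C7, and this drawing shows you both: `CC[C:3](=[O:5])/[CH:8]=[C:1](/C)[O:6][C:7](=O)c1ccc(F)cc1>>CC/[C:3]([O:5][C:7](=O)c1ccc(F)cc1)=[CH:8]/[C:1](C)=[O:6]`. Read it from left to right: O5-C7 forms and O6-C7 breaks. What does that do to the chain between the two oxygens? You can work that out from the drawing. O5 and O6 are linked through C3, C8 and C1. C3-C8 rises to a double bond, and so does C1-O6. O5-C3 drops to a single bond, and so does C8-C1. The ethyl group stays on C3 and the methyl group stays on C1. The step drawn here, read from left to right, is a 1,5-shift of an acyl group between the two oxygens of an enol ester of a 1,3-dicarbonyl compound.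

The saddle point and the minima on both sides were optimised at B3LYP-D3(BJ)/def2-SVP, and every other level you meet today is a single point on those optimised structures. So you have three questions to keep in mind. How high is the saddle point at the level where it was found? What do the five other levels give on those structures? And how far does each of their barriers stand from the one you start with?

You need a convention for the energies. Unless something else is named, an energy here is an electronic energy at B3LYP-D3(BJ)/def2-SVP in the gas phase, and a barrier is counted from the reactant at its lowest located minimum. Take the first question: the calculation gives a 15.5 kcal/mol barrier in electronic energy above the reactant at its lowest located minimum at B3LYP-D3(BJ)/def2-SVP in the gas phase. Now the single points, one by one. The first brings you a 15.8 kcal/mol barrier in electronic energy above the reactant at its lowest located minimum at B3LYP/def2-SVP//B3LYP-D3(BJ)/def2-SVP in the gas phase. Another comes out with a 14.8 kcal/mol barrier in electronic energy above the reactant at its lowest located minimum at B3LYP-D3(BJ)/6-31G(d)//B3LYP-D3(BJ)/def2-SVP in the gas phase. Next on your list stands a 15.3 kcal/mol barrier in electronic energy above the reactant at its lowest located minimum at B3LYP-D3(BJ)/def2-TZVP//B3LYP-D3(BJ)/def2-SVP in the gas phase. Then you meet a 19.0 kcal/mol barrier in electronic energy above the reactant at its lowest located minimum at M06-2X/def2-TZVP//B3LYP-D3(BJ)/def2-SVP in the gas phase. The list closes with a 17.5 kcal/mol barrier in electronic energy above the reactant at its lowest located minimum at ωB97X-D/def2-SVP//B3LYP-D3(BJ)/def2-SVP in the gas phase.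

What about the two ends of the path? Start again from where the structures were optimised, which gives you a reaction energy of 0.5 kcal/mol in electronic energy between the separate, relaxed molecules of the two sides at B3LYP-D3(BJ)/def2-SVP in the gas phase. The single points, in the same order, open with a reaction energy of 1.2 kcal/mol in electronic energy between the separate, relaxed molecules of the two sides at B3LYP/def2-SVP//B3LYP-D3(BJ)/def2-SVP in the gas phase. Next you have a reaction energy of 0.2 kcal/mol in electronic energy between the separate, relaxed molecules of the two sides at B3LYP-D3(BJ)/6-31G(d)//B3LYP-D3(BJ)/def2-SVP in the gas phase. After that comes a reaction energy of 0.3 kcal/mol in electronic energy between the separate, relaxed molecules of the two sides at B3LYP-D3(BJ)/def2-TZVP//B3LYP-D3(BJ)/def2-SVP in the gas phase. Then stands a reaction energy of 0.5 kcal/mol in electronic energy between the separate, relaxed molecules of the two sides at M06-2X/def2-TZVP//B3LYP-D3(BJ)/def2-SVP in the gas phase. Your last entry is a reaction energy of 0.6 kcal/mol in electronic energy between the separate, relaxed molecules of the two sides at ωB97X-D/def2-SVP//B3LYP-D3(BJ)/def2-SVP in the gas phase.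

Now back to the barriers and your third question: how far does each one stand from your starting value? Go through the levels in the same order. Begin here: in electronic energy in the gas phase, the change from B3LYP-D3(BJ)/def2-SVP to B3LYP/def2-SVP//B3LYP-D3(BJ)/def2-SVP moves the barrier, counted from the reactant at its lowest located minimum, by 0.2 kcal/mol, which counts as about the same. Next, in electronic energy in the gas phase, the change from B3LYP-D3(BJ)/def2-SVP to B3LYP-D3(BJ)/6-31G(d)//B3LYP-D3(BJ)/def2-SVP moves the barrier, counted from the reactant at its lowest located minimum, by 0.7 kcal/mol, which counts as about the same. Then, in electronic energy in the gas phase, the change from B3LYP-D3(BJ)/def2-SVP to B3LYP-D3(BJ)/def2-TZVP//B3LYP-D3(BJ)/def2-SVP moves the barrier, counted from the reactant at its lowest located minimum, by 0.2 kcal/mol, which counts as about the same. Further on, in electronic energy in the gas phase, the change from B3LYP-D3(BJ)/def2-SVP to M06-2X/def2-TZVP//B3LYP-D3(BJ)/def2-SVP raises the barrier, counted from the reactant at its lowest located minimum, by 3.5 kcal/mol. Finally, in electronic energy in the gas phase, the change from B3LYP-D3(BJ)/def2-SVP to ωB97X-D/def2-SVP//B3LYP-D3(BJ)/def2-SVP raises the barrier, counted from the reactant at its lowest located minimum, by 2.0 kcal/mol.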